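A: Start with the bonds in `C[C:4]1=[CH:8][S:6][C@@H:5]1Cl>>C/[C:4]([CH:8]=[S:6])=[CH:5]\Cl`. S6-C5 breaks, and no new bond forms as drawn. S6-C8 rises to a double bond, C4-C5 rises to a double bond, and C8-C4 drops to a single bond.

B: And the chlorine on C5 and the methyl group on C4 stay where they are?

A: They stay in place on those two carbons.

A: The step drawn here, read from left to right, is a four-electron ring opening of a 2H-thiete.

B: How high is the saddle point between the two ends? Is that height one number, or does it change with the kind of energy quoted? And where does the path end?

A: Take the height first, and fix the convention. Unless something else is named, barriers are counted from the reactant at its lowest located minimum and given in electronic energy, in the gas phase, at ωB97M-V/def2-TZVP//B3LYP-D3(BJ)/def2-SVP. For this ring opening the calculation gives a 25.1 kcal/mol barrier above the reactant at its lowest located minimum, in electronic energy at ωB97M-V/def2-TZVP//B3LYP-D3(BJ)/def2-SVP in the gas phase.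

B: Now add the zero-point energy.

A: That correction brings a 24.2 kcal/mol barrier above the reactant at its lowest located minimum, in electronic energy with zero-point energy at ωB97M-V/def2-TZVP//B3LYP-D3(BJ)/def2-SVP in the gas phase.

B: And enthalpy?

A: Here we have a 24.1 kcal/mol barrier above the reactant at its lowest located minimum, in enthalpy at ωB97M-V/def2-TZVP//B3LYP-D3(BJ)/def2-SVP in the gas phase.

B: What exactly is the free energy of activation?

A: It is the difference between the saddle point and the reactant that fixes the rate constant of a step at a chosen temperature and standard state. The harmonic treatment yields a 24.2 kcal/mol barrier above the reactant at its lowest located minimum, in free energy (harmonic, 1 atm) at ωB97M-V/def2-TZVP//B3LYP-D3(BJ)/def2-SVP in the gas phase. Going from electronic energy to free energy (harmonic, 1 atm) at B3LYP-D3(BJ)/def2-SVP in the gas phase moves the barrier, counted from the reactant at its lowest located minimum, by 0.9 kcal/mol: the two values count as about the same.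

B: What about the low modes?

A: Their treatment yields a 24.2 kcal/mol barrier above the reactant at its lowest located minimum, in free energy (low modes after Grimme, 1 atm) at ωB97M-V/def2-TZVP//B3LYP-D3(BJ)/def2-SVP in the gas phase.

B: And the other standard state?

A: The harmonic route there stands at a 24.2 kcal/mol barrier above the reactant at its lowest located minimum, in free energy (harmonic, 1 M) at ωB97M-V/def2-TZVP//B3LYP-D3(BJ)/def2-SVP in the gas phase. The route with the low-mode treatment arrives at a 24.2 kcal/mol barrier above the reactant at its lowest located minimum, in free energy (low modes after Grimme, 1 M) at ωB97M-V/def2-TZVP//B3LYP-D3(BJ)/def2-SVP in the gas phase.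

B: Where does the step lead?

A: The step shows a reaction energy that comes to -1.6 kcal/mol between the minima at the two ends of the path, in electronic energy at ωB97M-V/def2-TZVP//B3LYP-D3(BJ)/def2-SVP in the gas phase. It also shows a reaction energy that comes to -8.1 kcal/mol between the minima at the two ends of the path, in electronic energy at B3LYP-D3(BJ)/def2-SVP in the gas phase.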